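`C/[CH:9]=[C:1](/[OH:3])[C:7](=O)ON`

The reactant is an enol whose double bond joins C1 to C9: C1 bears the hydroxyl group with O3 and the carbonyl carbon C7, and C9 bears a methyl group and one hydrogen: `C/[CH:9]=[C:1](/[OH:3])[C:7](=O)ON>>[H]/[O+:3]=[C-:1]\[CH:9](C)[C:7](=O)ON`. A carbon-carbon bond forms, a carbon-carbon bond breaks, a carbon-oxygen single bond becomes a double bond and a carbon-carbon double bond becomes a single bond: this step and the other members of its class, steps that start from one molecule, taken from a public data set and computed anew, share this pattern of bonds. The class takes in which changing bonds share an atom and leaves out all else in a structure; in size the members go up to 10 non-hydrogen atoms. C7 is the carbon of an acyl group: it carries a doubly bonded oxygen and a singly bonded oxygen, and that second oxygen is joined to an amino nitrogen. Reactant and product are isomers, and the acyl group is what changes its place, passing from the carbon that bears the hydroxyl group to the neighbouring carbon that bears the methyl group. C7-C1 breaks and C7-C9 forms in the same step. C1-C9 drops to a single bond, and C1-O3 rises to a double bond. At the saddle point C1, C7 and C9 form a three-membered ring, and O3 lies outside it. In the product C9 is a saturated carbon bearing the acyl group, the methyl group, a hydrogen and C1. C1 has O3 as its one other neighbour and carries a formal negative charge, while O3 bears a hydrogen and a formal positive charge. The two barriers are taken from the minimum at the reactant end of the path; one level serves throughout, B3LYP-D3(BJ)/def2-SVP, for geometries and harmonic frequencies too; free energies are for an ideal gas at 1 atm, 298.15 K; in this class one molecule passes through the saddle point. From electronic to Gibbs free energy a barrier adds three changes: zero-point energy, thermal enthalpy, and entropy times minus the temperature. For this step the calculation gives 67.9 kcal/mol in electronic energy and 67.3 kcal/mol in free energy: its correction is -0.6 kcal/mol. 65 steps counted for the class: a median correction of -1.3 kcal/mol, four in five between -2.2 kcal/mol and -0.6 kcal/mol; this step's correction lies at the upper end of that range. To estimate a further step of this class, take 1.3 kcal/mol off its electronic barrier and expect to be within 0.9 kcal/mol, as for at least four in five counted steps. What the median correction gives here, 66.6 kcal/mol, misses the computed 67.3 kcal/mol by 0.7 kcal/mol: inside the margin.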